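`CO/[CH:8]=[CH:4]/[CH:1]=[C:3](/[Si](C)(C)C)[CH3:2]`

A methoxy group sits on C8, at one end of the chain of five carbons C2, C3, C1, C4, C8. A trimethylsilyl group sits on C3, next to the methyl carbon C2 at the other end, and that methyl group carries H2. The step as drawn is `CO/[CH:8]=[CH:4]/[CH:1]=[C:3](/[Si](C)(C)C)[CH3:2]>>CO[CH2:8]/[CH:4]=[CH:1]\[C:3]([Si](C)(C)C)=[CH2:2]`.

As drawn, from left to right, this step is a [1,5]-sigmatropic hydrogen shift.

Reading the two sides, H2 leaves C2 and arrives on C8: the H2-C2 bond breaks and the H2-C8 bond forms. C2-C3 rises to a double bond and C1-C4 rises to a double bond, while C3-C1 drops to a single bond and C4-C8 drops to a single bond.

What should the structures lead to? The forecaster reasoned that this hydrogen move would be a concerted event. The forecaster expected H2-C2 and H2-C8 to change together, with neither bond in the lead. It expected the saddle point near the middle of the path, with the hydrogen roughly midway between C2 and C8. The path should run in one stage, with no intermediate and no shoulder. For the height, the forecaster judged the hydrogens on C2 to be ordinary ones that offer no special help. The forecaster reasoned that the methoxy group would make C8 electron rich and a poor place to receive the hydrogen, though calling C8 electron rich is probably a mistake, as the group's π donation enriches C4 and C3 instead. The trimethylsilyl group on C3 should add a slight stabilisation. The forecaster concluded that the barrier would stay essentially that of the parent system.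

Now the calculation. Unless something else is named, an energy here is an electronic energy at B3LYP-D3(BJ)/def2-SVP in the gas phase and a barrier is counted from the minimum at the reactant end of the path. The bond orders are of Wiberg's kind, in the IAO basis. The atoms to watch along the path are H2, C2 and C8. 4% of the way along the stretch of the path in which the bonds change, the electronic energy at B3LYP-D3(BJ)/def2-SVP in the gas phase lies 18.2 kcal/mol above the minimum at the reactant end of the path; H2-C8 measures 1.99 Å (bond order 0.06), H2-C2 measures 1.11 Å (0.89).

Where does the transition state lie? The transition state lies at 48% of the stretch of the path in which the bonds change. The same three atoms come next: 48% of the way along the stretch of the path in which the bonds change, the electronic energy at B3LYP-D3(BJ)/def2-SVP in the gas phase lies 36.4 kcal/mol above the minimum at the reactant end of the path; H2-C8 measures 1.40 Å (bond order 0.48), H2-C2 measures 1.46 Å (0.44). The blind forecast that the transition state would be central holds: judged by how far the bond changes have come at the transition state, 53% on average (under 40% early, over 60% late), the transition state is central; the per cent of the stretch says where it lies on the way, which is another measure.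

How high is the barrier? The climb comes to a 39.7 kcal/mol barrier in electronic energy above the minimum at the reactant end of the path at ωB97M-V/def2-TZVP//B3LYP-D3(BJ)/def2-SVP in the gas phase. Beside it stands a 36.4 kcal/mol barrier in electronic energy above the minimum at the reactant end of the path at B3LYP-D3(BJ)/def2-SVP in the gas phase. The blind forecast of 34.0 kcal/mol for the barrier in electronic energy above the minimum at the reactant end of the path at B3LYP-D3(BJ)/def2-SVP in the gas phase came out 2.4 kcal/mol too low.

Do H2-C2 and H2-C8 change together or one after the other? At the transition state, H2-C2 and H2-C8 are about equally far along. H2-C2 reaches half of its change at 46% of the stretch of the path in which the bonds change, and H2-C8 reaches half of its change at 47% of that stretch. The blind forecast that the two bonds would change together along the path is left without a verdict here.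

On the shape of the path, the forecast that the path would run in one stage holds: the path has a single stage.

The point at 48% of the stretch of the path in which the bonds change is not the path's end: its energy stands 28.2 kcal/mol above the minimum at the product end of the path. The calculation gives a reaction energy of 8.2 kcal/mol in electronic energy between the minima at the two ends of the path at B3LYP-D3(BJ)/def2-SVP in the gas phase.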